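The forecaster thought first of the weak peroxide bond in the small ring. Here is what it saw: `Clc1ccccc1-c1cccc[n:6]1.[CH2:4]1[O:9][O:5]1>>Clc1ccccc1-c1cccc[n+:6]1[O-:9].[CH2:4]=[O:5]`.

The step drawn here, read from left to right, is an oxidation of a pyridine at nitrogen to its N-oxide by a dioxirane. Partner A is `Clc1ccccc1-c1cccc[n:6]1`, which bears N6, and partner B is `[CH2:4]1[O:9][O:5]1`, which bears C4, O5 and O9.

I read the drawing before anything else. Partner B is a ring of three atoms: C4, O5 and O9. Partner A has a ring of six atoms with N6 in it. The carbon next to N6 carries a second ring of six atoms, and that ring has a chlorine at its ortho position. Now the changes. N6-O9 forms. O9-O5 breaks. O9-C4 breaks. O5-C4 rises to a double bond. So one bond forms, two break, and the three-membered ring is gone. C4 and O5 leave as `C=O`. N6 keeps O9 in `[O-:9][n+:6]1ccccc1-c1ccccc1Cl`, with a formal plus charge on N6 and a formal minus charge on O9. That is all the drawing gives me.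

Now the forecaster's reasoning. A strong carbonyl double bond would replace the ring, and the driving force should be large. The forecaster reasoned that the N-oxide would be a comfortable product. The forecaster concluded that the transition state would sit early. O9-O5 should be stretched only in part there, and N6-O9 should still be long. The forecaster argued that the chlorophenyl ring beside N6 would get in the way of the approach to the lone pair. That ring should also make the nitrogen a weaker nucleophile. The forecaster reasoned that partner B would be a very reactive oxidant with only hydrogens on C4. The barrier should balance the ease of oxygen transfer from this small ring against that hindrance at the nitrogen.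

I turn to the calculation. I start with the ring bond that must give way. The optimised reactant has O9-O5 measuring 1.50 Å at the reactant end of the path. The saddle point has O9-O5 measuring 1.96 Å at the transition state. The forecast of 1.85 Å for O9-O5 turned out 0.11 Å too short, which counts as a hit.

Next, the new bond at the nitrogen. I look at the finished N-oxide and find N6-O9 measuring 1.27 Å at the product end of the path. At the saddle point I find N6-O9 measuring 1.76 Å at the transition state. The forecast of 2.00 Å for N6-O9 turned out 0.24 Å too long.

One bond of the ring remains to be checked. I note O9-C4 measuring 1.38 Å at the reactant end of the path, and then O9-C4 measuring 1.46 Å at the transition state.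

Lengths alone leave me unsure of the progress, and I need a second measure. The charges are IAO charges and the bond orders are of Wiberg's kind, in the IAO basis, at B3LYP-D3(BJ)/def2-SVP. The saddle point carries a bond order of 0.53 for N6-O9 at the transition state, a bond order of 0.43 for O9-O5 and a bond order of 0.82 for O9-C4. At the carbon I read a bond order of 1.20 for O5-C4. I commit to these values and put them on a common scale. N6-O9 stands at 42% of its change in bond order. O9-O5 stands at 58% of its change in bond order. O9-C4 stands at 16% of its change in bond order. The three forming and breaking bonds have made 38% of their change in bond order on average, with a synchronicity of 0.70 at the transition state.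

So where on the path does this saddle point sit? The blind forecast that the transition state would be early holds: this is an early transition state. The path runs in one stage. As for the two ring bonds, along the path O9-O5 changes before O9-C4.

What moves between the partners? Partner A has given up 0.50 e of charge at the transition state, and partner B has taken up 0.50 e of charge at the transition state.

Now the frontier orbitals. I compare the two possible pairings. The gap from the HOMO of partner B to the LUMO of partner A at B3LYP-D3(BJ)/def2-SVP, 6.2 eV, is larger than the gap from the HOMO of partner A to the LUMO of partner B at B3LYP-D3(BJ)/def2-SVP, 5.8 eV.

Energies come next. What follows is electronic energy at ωB97X-D/def2-TZVP on geometries from B3LYP-D3(BJ)/def2-SVP in the gas phase, with each barrier counted from the separated molecules, wherever nothing else is named. I begin with the whole step, which carries a -28.4 kcal/mol reaction energy in electronic energy between the separate, relaxed molecules of the two sides at ωB97X-D/def2-TZVP//B3LYP-D3(BJ)/def2-SVP in the gas phase.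

What does the saddle point cost each partner? The electronic distortion energy of partner B at B3LYP-D3(BJ)/def2-SVP in the gas phase, 34.1 kcal/mol, is larger than that of partner A, 2.0 kcal/mol. Between the two I find an electronic interaction energy of -27.6 kcal/mol between the two distorted partners at the transition state at B3LYP-D3(BJ)/def2-SVP in the gas phase.

Last comes the climb itself. One figure for it is a barrier that comes to 8.4 kcal/mol in electronic energy above the separated molecules at B3LYP-D3(BJ)/def2-SVP in the gas phase. The figure I settle on is a barrier that comes to 18.3 kcal/mol in electronic energy above the separated molecules at ωB97X-D/def2-TZVP//B3LYP-D3(BJ)/def2-SVP in the gas phase. The blind forecast of 13.0 kcal/mol for the barrier in electronic energy above the separated molecules at ωB97X-D/def2-TZVP//B3LYP-D3(BJ)/def2-SVP in the gas phase turned out 5.3 kcal/mol too low.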